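What exactly changes between the two sides of this step?

Let us take it slowly, beginning with the groups on the reacting atoms, which can be read straight off the drawing: `O=[S@:7](c1ncco1)[O:3][CH2:9][C:1]#[CH:4]>>O=[S@@:7](c1ncco1)([CH:4]=[C:1]=[CH2:9])=[O:3]`. As drawn, from left to right, this step is a [2,3] rearrangement of a propargyl sulfinate to an allenyl sulfone.

On the left, S7 carries an oxazole ring, bonded through the ring carbon between nitrogen and oxygen. It also carries an unlabelled oxygen by a double bond and O3 by a single bond. O3 is bonded to C9, a methylene carbon. C9 is joined to C1, an alkyne carbon, and the triple bond of C1 goes to C4, the terminal carbon, which bears one hydrogen. On the right, S7 holds two doubly bonded oxygens, the oxazole ring and an allene chain. C4, with its hydrogen, is the end of that chain bound to sulfur, C1 is the middle carbon with its two double bonds, and C9 is a terminal methylene. The new bond is C4-S7, between sulfur and the alkyne end of the left side. The bond that is gone is C9-O3, and O3 is bound to sulfur alone on the right. O3-S7 rises to a double bond. C1-C9 rises to a double bond. C4-C1 is drawn triple on the left and double on the right.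

The energies are electronic, in the gas phase; by reaction energy is meant the difference between the reactant and the product, each at its lowest located minimum; the geometries come from B3LYP-D3(BJ)/def2-SVP and stay the same at both levels. The reaction energy of this step is -0.5 kcal/mol at B3LYP-D3(BJ)/def2-SVP, -14.7 kcal/mol at B3LYP-D3(BJ)/def2-TZVP: a shift of -14.2 kcal/mol. Among the 78 steps counted for this class, the same change of level shifts the reaction energy by -14.3 kcal/mol in the median, by -15.3 kcal/mol to -13.1 kcal/mol in eight of ten; among those counted, this step lies inside that span. Given a further step of the class, its reaction energy at B3LYP-D3(BJ)/def2-SVP less 14.3 kcal/mol stands for the one at B3LYP-D3(BJ)/def2-TZVP, allowing 1.2 kcal/mol, that span's farthest reach from its median; such a margin covers the move from one level to the other and says nothing of the error left at the second. Applied to this step, the rule turns -0.5 kcal/mol into -14.8 kcal/mol (less 14.3 kcal/mol), where B3LYP-D3(BJ)/def2-TZVP gives -14.7 kcal/mol; the difference, 0.1 kcal/mol, is inside the margin.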